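Which bonds change in `CC[n:4]1[n:7][c:3](COC)[o:9][c:2]1=O>>CC[N-:4][N+:7]#[C:3]COC.O=[C:2]=[O:9]`, and what barrier does the calculation give this step? The step drawn here, read from left to right, is a loss of carbon dioxide from a 1,3,4-oxadiazol-2(3H)-one to a nitrile imine. C3-O9 and N4-C2 are the bonds that have to break, and no bond forms between atoms that were apart. The reactant is a five-membered ring of N4, N7, C3, O9 and C2, with N4 joined to N7 and to C2, and O9 lying between C3 and C2. C2 also carries an exocyclic carbonyl oxygen. N4 bears an ethyl group, and C3 bears a methoxymethyl group. Breaking C3-O9 and N4-C2 opens the ring at two places and splits it into two molecules. One is carbon dioxide, in which C2 holds O9 and the former carbonyl oxygen, and C2-O9 rises to a double bond. The other is the open-chain nitrile imine: C3-N7 is drawn as a triple bond, N7 bears the formal positive charge, and N4 bears the formal negative charge beside its ethyl group. Geometries from B3LYP-D3(BJ)/def2-SVP; on them electronic energies in the gas phase, barriers from the reactant at its lowest located minimum. From B3LYP/def2-SVP to B3LYP-D3(BJ)/def2-SVP this step's barrier goes from 52.7 kcal/mol to 52.4 kcal/mol: by -0.3 kcal/mol. The median move among 111 steps of its class computed alike is +0.1 kcal/mol; eight of ten moves range from -0.3 kcal/mol to +0.2 kcal/mol: this step lies at the lower edge of that span. In the median the class hardly moves, by +0.1 kcal/mol: what matters is the allowance; the class's median added to the barrier at B3LYP/def2-SVP estimates the barrier at B3LYP-D3(BJ)/def2-SVP for a next step computed alike, 0.4 kcal/mol being the allowance: it held in eight of ten or more of these steps. This step's own barriers, 52.7 kcal/mol at B3LYP/def2-SVP and 52.4 kcal/mol at B3LYP-D3(BJ)/def2-SVP, differ by 0.3 kcal/mol; the sum comes to 52.8 kcal/mol with the median, 0.4 kcal/mol away: within the allowance; on this step the median added makes the miss larger, not smaller. This step is one of the 111 steps counted.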